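Put `C1C[N+:8]([O-:1])=[CH:9]C1` beside `FC(F)(F)[N:3]=[CH2:2]`: which atom of the dipole does the imine carbon C2 bond to, C9 or O1?

Begin with what the drawing tells you. The dipole carries O1 on N8, with a formal negative charge on O1 and a formal positive charge on N8. N8 is doubly bonded to C9, inside a ring of five atoms. The partner imine has its double bond between C2 and N3, and the trifluoromethyl group stands on N3. So the dipole offers two ends, O1 and C9, and the imine offers two ends, C2 and N3. How many ways can you pair them? Two, and each pairing comes in an endo and an exo form, which gives you four paths.

Take the carbon pairing, drawn as `C1C[N+:8]([O-:1])=[CH:9]C1.FC(F)(F)[N:3]=[CH2:2]>>FC(F)(F)[N:3]1[O:1][N:8]2CCC[C@H:9]2[CH2:2]1`. C9-C2 forms and O1-N3 forms. C9-N8 drops to a single bond, and so does C2-N3. The product is `FC(F)(F)N1C[C@@H]2CCCN2O1`, and it goes by two names: the endo carbon to dipole carbon path and the exo carbon to dipole carbon path. For the endo carbon to dipole carbon path and for the exo carbon to dipole carbon path alike: this way round is one of two ways in which these two partners could add; calculation alone does not settle which way such partners take in an experiment.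

What do endo and exo mean here? In the endo form the trifluoromethyl group on N3 points to the side of N8, the dipole's middle atom. In the exo form it points away from N8.

Now swap the pairing, and you have `C1C[N+:8]([O-:1])=[CH:9]C1.FC(F)(F)[N:3]=[CH2:2]>>FC(F)(F)[N:3]1[C@H:9]2CCC[N:8]2[O:1][CH2:2]1`. C9-N3 forms and O1-C2 forms. C9-N8 drops to a single bond, and so does N3-C2. The exo carbon to dipole oxygen path leads to `FC(F)(F)[N:3]1[CH2:2][O:1][N:8]2CCC[C@@H:9]21`, and the endo carbon to dipole oxygen path leads to `FC(F)(F)[N:3]1[CH2:2][O:1][N:8]2CCC[C@H:9]21`. Compare the two drawings, and you see that they are mirror images; the hand drawn at C9 is arbitrary, since the reactants are achiral and each path gives both enantiomers.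

Two questions are open. How far has each new bond come at each transition state, and how high is each barrier? A word on the yardstick for the first question: bond orders are Wiberg bond orders in the IAO basis, at B3LYP-D3(BJ)/def2-SVP.

Start with the endo form of the carbon pairing. The optimised structure has lengths of 1.76 Å for C9-C2 and 2.27 Å for O1-N3 at the transition state of the endo carbon to dipole carbon path. How far has each bond come? C9-C2 stands at 71% of its change in bond order, and O1-N3 stands at 29% of its change in bond order.

Cross over to the oxygen pairing in its exo form, where the saddle point shows lengths of 2.24 Å for C9-N3 and 1.75 Å for O1-C2 at the transition state of the exo carbon to dipole oxygen path. There C9-N3 stands at 29% of its change in bond order, and O1-C2 stands at 58% of its change in bond order.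

The endo form of that pairing comes with lengths of 2.22 Å for C9-N3 and 1.69 Å for O1-C2 at the transition state of the endo carbon to dipole oxygen path. Here C9-N3 stands at 30% of its change in bond order, and O1-C2 stands at 61% of its change in bond order.

Back on the carbon pairing, the exo form has lengths of 1.82 Å for C9-C2 and 2.25 Å for O1-N3 at the transition state of the exo carbon to dipole carbon path. C9-C2 stands at 65% of its change in bond order, and O1-N3 stands at 30% of its change in bond order.

That brings you to the second question. Energies are given in electronic energy at ωB97M-V/def2-TZVP//B3LYP-D3(BJ)/def2-SVP in the gas phase, unless something else is named, and a barrier is counted from the separated molecules. Line up the four paths: in rising order of the barrier in electronic energy above the separated molecules at ωB97M-V/def2-TZVP//B3LYP-D3(BJ)/def2-SVP in the gas phase: the endo carbon to dipole oxygen path, -1.0 kcal/mol, and the exo carbon to dipole oxygen path, -0.7 kcal/mol, about the same; the exo carbon to dipole carbon path, 14.7 kcal/mol, and the endo carbon to dipole carbon path, 15.6 kcal/mol, about the same.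

How do the pairings compare in the endo form? The barrier in electronic energy above the separated molecules at ωB97M-V/def2-TZVP//B3LYP-D3(BJ)/def2-SVP in the gas phase of the endo carbon to dipole oxygen path lies 16.6 kcal/mol below that of the endo carbon to dipole carbon path. And across the two pairings, with the exo carbon path set beside the same oxygen path? The barrier in electronic energy above the separated molecules at ωB97M-V/def2-TZVP//B3LYP-D3(BJ)/def2-SVP in the gas phase of the endo carbon to dipole oxygen path lies 15.7 kcal/mol below that of the exo carbon to dipole carbon path.

Stay inside the oxygen pairing, and the barrier in electronic energy above the separated molecules at ωB97M-V/def2-TZVP//B3LYP-D3(BJ)/def2-SVP in the gas phase of the endo carbon to dipole oxygen path and that of the exo carbon to dipole oxygen path lie 0.3 kcal/mol apart, which counts as about the same. Can you separate those two? The endo carbon to dipole oxygen path and the exo carbon to dipole oxygen path lie too close to name a winner.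

Which new bond has come further at each saddle point? C9-C2 is further along than O1-N3 at the transition state of the endo carbon to dipole carbon path, and at the transition state of the exo carbon to dipole carbon path, C9-C2 is further along than O1-N3. On the oxygen pairing, at the transition state of the exo carbon to dipole oxygen path, O1-C2 is further along than C9-N3, and at the transition state of the endo carbon to dipole oxygen path, C9-N3 is less advanced than O1-C2. And where on the path do these saddle points stand? The transition state is central in all four paths.

Last, set the two sides of each reaction against each other: in rising order of the reaction energy in electronic energy between the separate, relaxed molecules of the two sides at ωB97M-V/def2-TZVP//B3LYP-D3(BJ)/def2-SVP in the gas phase: the exo carbon to dipole oxygen path, -31.0 kcal/mol, and the endo carbon to dipole oxygen path, -30.9 kcal/mol, about the same; the exo carbon to dipole carbon path, -0.5 kcal/mol, and the endo carbon to dipole carbon path, 0.4 kcal/mol, about the same. Enantiomers have the same energy, so the small gap in reaction energy between the two oxygen paths can only come from the conformers computed.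

Does the reaction energy go along with the barrier here?

Among the four paths, in every pair that differs in both, the lower barrier in electronic energy above the separated molecules at ωB97M-V/def2-TZVP//B3LYP-D3(BJ)/def2-SVP in the gas phase goes with the lower reaction energy between the separate, relaxed molecules of the two sides.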